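`C[C:5]#[N+:9][CH2-:2].N#CC[C:7]1=[CH:8]CCCC1`

Notes to self, on what "the barrier" means for this step. In the first molecule, C5 carries a methyl group and is triple-bonded to N9, and N9 is bonded to the negative methylene end C2. The second molecule is a six-membered ring with one double bond. Of the two alkene carbons, C7 bears the cyanomethyl group and C8 bears one hydrogen. The reaction as drawn: `C[C:5]#[N+:9][CH2-:2].N#CC[C:7]1=[CH:8]CCCC1>>C[C:5]1=[N:9][CH2:2][C@H:8]2CCCC[C@@:7]12CC#N`. The step drawn here, read from left to right, is a 1,3-dipolar cycloaddition of a nitrile ylide to an alkene. C5-C7 and C2-C8 are the new bonds. The product holds a five-membered ring fused to the six-membered ring.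

The forecaster reasoned that a nitrile ylide was reactive enough to add easily even to an unactivated alkene. The forecaster expected the methylene to insulate the cyano group, and it judged this alkene unactivated. The forecaster expected the barrier to pay for two things: the methyl-bearing C5 arriving at the fully substituted C7, and the ylide bending away from linearity. For the reaction energy, the forecaster reasoned that two new carbon-carbon sigma bonds would replace a carbon-carbon pi bond and one pi component of the triple bond. It thought the loss of the charge-separated ylide should release still more energy, and it expected the new ring to pay some of that back.

Now the convention: unless something else is named, barriers are counted from the separated molecules and given in electronic energy, in the gas phase, at ωB97M-V/def2-TZVP//B3LYP-D3(BJ)/def2-SVP. The saddle point sits at a barrier of 7.4 kcal/mol in electronic energy above the separated molecules at ωB97M-V/def2-TZVP//B3LYP-D3(BJ)/def2-SVP in the gas phase. The blind forecast of 12.0 kcal/mol for the barrier in electronic energy above the separated molecules at ωB97M-V/def2-TZVP//B3LYP-D3(BJ)/def2-SVP in the gas phase came out 4.6 kcal/mol too high.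

Next on the ladder of energies comes a barrier of 8.6 kcal/mol in electronic energy with zero-point energy above the separated molecules at ωB97M-V/def2-TZVP//B3LYP-D3(BJ)/def2-SVP in the gas phase. The enthalpy of activation is the enthalpy difference between the transition state and the starting molecules: electronic energy plus zero-point energy, thermal energy and the pressure-volume term. That step of the ladder gives a barrier of 8.0 kcal/mol in enthalpy above the separated molecules at ωB97M-V/def2-TZVP//B3LYP-D3(BJ)/def2-SVP in the gas phase. Moving on to free energy brings a barrier of 21.7 kcal/mol in free energy (harmonic, 1 atm) above the separated molecules at ωB97M-V/def2-TZVP//B3LYP-D3(BJ)/def2-SVP in the gas phase. A separate treatment of the low modes gives a barrier of 22.0 kcal/mol in free energy (low modes after Grimme, 1 atm) above the separated molecules at ωB97M-V/def2-TZVP//B3LYP-D3(BJ)/def2-SVP in the gas phase. Changing the standard state then gives a barrier of 20.2 kcal/mol in free energy (low modes after Grimme, 1 M) above the separated molecules at ωB97M-V/def2-TZVP//B3LYP-D3(BJ)/def2-SVP in the gas phase. Its harmonic counterpart is a barrier of 19.9 kcal/mol in free energy (harmonic, 1 M) above the separated molecules at ωB97M-V/def2-TZVP//B3LYP-D3(BJ)/def2-SVP in the gas phase.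

Every count so far began at the separated molecules. The other starting point is the complex of the two partners, with a barrier of 13.3 kcal/mol in electronic energy above the complex of the two partners at ωB97M-V/def2-TZVP//B3LYP-D3(BJ)/def2-SVP in the gas phase. The same complex also anchors a barrier of 15.3 kcal/mol in free energy (low modes after Grimme, 1 atm) above the complex of the two partners at ωB97M-V/def2-TZVP//B3LYP-D3(BJ)/def2-SVP in the gas phase. Counted from the complex of the two partners the barrier in electronic energy at B3LYP-D3(BJ)/def2-SVP in the gas phase is 8.1 kcal/mol higher than counted from the separated molecules. One caution: in a basis of this size each partner borrows the other's basis functions once the two are close, which lowers the complex and the transition state by a few kcal/mol against the separated molecules (basis-set superposition).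

Last, where the step leads. The step has a reaction energy that comes to -75.7 kcal/mol in electronic energy between the separate, relaxed molecules of the two sides at ωB97M-V/def2-TZVP//B3LYP-D3(BJ)/def2-SVP in the gas phase. The blind forecast of -55.0 kcal/mol for the reaction energy in electronic energy between the separate, relaxed molecules of the two sides at ωB97M-V/def2-TZVP//B3LYP-D3(BJ)/def2-SVP in the gas phase came out 20.7 kcal/mol too high. The path has a reaction energy that comes to -69.8 kcal/mol in electronic energy between the minima at the two ends of the path at ωB97M-V/def2-TZVP//B3LYP-D3(BJ)/def2-SVP in the gas phase. The geometry level has a reaction energy that comes to -60.5 kcal/mol in electronic energy between the minima at the two ends of the path at B3LYP-D3(BJ)/def2-SVP in the gas phase.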